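`CC(C)(C)[N+:4](=[CH2:5])[O-:7].C[C:1]#[C:6]C=O`

Five reacting atoms, C5, N4, O7, C1 and C6, form the ring at the saddle point of this step: `CC(C)(C)[N+:4](=[CH2:5])[O-:7].C[C:1]#[C:6]C=O>>CC(C)(C)[N:4]1[CH2:5][C:6](C=O)=[C:1](C)[O:7]1`. On the left stands one molecule in which N4 bears a formal positive charge and carries a tert-butyl group, the methylene carbon C5 and the oxygen O7, which bears a formal negative charge. Beside it stands a second molecule with the triple bond C6-C1: C1 carries a methyl group, and C6 carries the aldehyde group. The step drawn here, read from left to right, is a 1,3-dipolar cycloaddition of a nitrone to an alkyne.

Which bonds must change? Two bonds form, C5-C6 and O7-C1. C5-N4 drops to a single bond, and C6-C1 is drawn as a double bond on the right. In the drawn product, N4, C5, C6, C1 and O7 make up a ring of five atoms, and the charges of the left side are gone.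

The saddle point and the minima on both sides were optimised at B3LYP-D3(BJ)/def2-SVP, and every other level named here is a single point on those geometries. How high is the barrier, how large is the reaction energy, and how far does each number differ from one level to the next?

Take the level of the geometries. Unless something else is named, barriers are counted from the separated molecules and given in electronic energy, in the gas phase, at B3LYP-D3(BJ)/def2-SVP. The calculation finds a barrier that comes to 2.1 kcal/mol above the separated molecules, in electronic energy at B3LYP-D3(BJ)/def2-SVP in the gas phase. Between the two sides of the step lies a reaction energy that comes to -58.7 kcal/mol between the separate, relaxed molecules of the two sides, in electronic energy at B3LYP-D3(BJ)/def2-SVP in the gas phase.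

What does B3LYP/6-31G(d) give for the same step? Here the barrier is a barrier that comes to 10.0 kcal/mol above the separated molecules, in electronic energy at B3LYP/6-31G(d)//B3LYP-D3(BJ)/def2-SVP in the gas phase. The two sides of the step stand apart by a reaction energy that comes to -53.0 kcal/mol between the separate, relaxed molecules of the two sides, in electronic energy at B3LYP/6-31G(d)//B3LYP-D3(BJ)/def2-SVP in the gas phase. Going from B3LYP-D3(BJ)/def2-SVP to B3LYP/6-31G(d)//B3LYP-D3(BJ)/def2-SVP, in electronic energy in the gas phase, raises the barrier, counted from the separated molecules, by 7.9 kcal/mol.

One level remains, B3LYP-D3(BJ)/6-31G(d). What are its reaction energy and its barrier, and what is the shift against the level of the geometries? The step as a whole comes out with a reaction energy that comes to -60.2 kcal/mol between the separate, relaxed molecules of the two sides, in electronic energy at B3LYP-D3(BJ)/6-31G(d)//B3LYP-D3(BJ)/def2-SVP in the gas phase. Going from B3LYP-D3(BJ)/def2-SVP to B3LYP-D3(BJ)/6-31G(d)//B3LYP-D3(BJ)/def2-SVP, in electronic energy in the gas phase, moves the barrier, counted from the separated molecules, by 0.5 kcal/mol: the two values count as about the same. The number behind that shift is a barrier that comes to 1.6 kcal/mol above the separated molecules, in electronic energy at B3LYP-D3(BJ)/6-31G(d)//B3LYP-D3(BJ)/def2-SVP in the gas phase. The second starting point gives a barrier that comes to 13.1 kcal/mol above the complex of the two partners, in electronic energy at B3LYP-D3(BJ)/6-31G(d)//B3LYP-D3(BJ)/def2-SVP in the gas phase. Keep basis-set superposition in mind: with a double-zeta basis, partners that sit close use each other's basis functions, so the complex and the saddle point both come out a few kcal/mol too low relative to the separated molecules.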